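I start with what is drawn. The reactant is `C(OC[CH:2]=[CH2:7])/[CH:8]=[CH:1]/[CH:5]=[CH2:6]`. A conjugated diene runs C8, C1, C5, C6. C6 is a plain methylene end. C8 carries a methylene group that leads to an ether oxygen. On the other side of that oxygen sits another methylene group, and it is attached to C2. C2 and C7 make up a terminal alkene. I see only hydrogen and the chain on these atoms.

Now the bonds. C6-C7 forms. C8-C2 forms. C5-C1 rises to a double bond. C6-C5 drops to a single bond. C1-C8 drops to a single bond. C7-C2 drops to a single bond. The product is `C1OC[C@H:2]2[C@@H:8]1[CH:1]=[CH:5][CH2:6][CH2:7]2`. As drawn it has a cyclohexene fused to a five-membered ring that contains the oxygen. The path I follow has the cis shape.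

How high is the climb? The forecaster reasoned that neither the diene nor the alkene carries a group that would help electronically. The forecaster thought that the chain would keep the reacting ends near each other and spare some of the cost of bringing them close. It reasoned that closing the small oxygen ring and bending the diene toward the alkene would take some of that help back. The barrier was expected to lie somewhat under that of an untethered, unactivated pair.

What of the energy set free? The forecaster argued that trading two pi bonds for two sigma bonds should release much energy. It thought that the new fused ring and the lost conjugation would offset a small part.

I need a convention before any energy: barriers are counted from the reactant at its lowest located minimum; unless something else is named they are given in electronic energy, in the gas phase, at ωB97M-V/def2-TZVP//B3LYP-D3(BJ)/def2-SVP. With that fixed, the saddle point stands at a barrier of 25.3 kcal/mol in electronic energy above the reactant at its lowest located minimum at ωB97M-V/def2-TZVP//B3LYP-D3(BJ)/def2-SVP in the gas phase. On the height of the climb, the blind forecast of 26.0 kcal/mol for the barrier in electronic energy above the reactant at its lowest located minimum at ωB97M-V/def2-TZVP//B3LYP-D3(BJ)/def2-SVP in the gas phase lies 0.7 kcal/mol over the calculated value and counts as a hit. The two sides of the step differ by a reaction energy in electronic energy between the separate, relaxed molecules of the two sides at ωB97M-V/def2-TZVP//B3LYP-D3(BJ)/def2-SVP in the gas phase that comes to -40.3 kcal/mol. The blind forecast of -37.0 kcal/mol for the reaction energy in electronic energy between the separate, relaxed molecules of the two sides at ωB97M-V/def2-TZVP//B3LYP-D3(BJ)/def2-SVP in the gas phase lies 3.3 kcal/mol over the calculated value.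

Next I keep the geometries and change the level. I find that on the geometries optimised at B3LYP-D3(BJ)/def2-SVP, the saddle point's and those of the minima on both sides, the barrier in electronic energy above the reactant at its lowest located minimum in the gas phase comes to 21.2 kcal/mol at B3LYP-D3(BJ)/def2-SVP, 25.4 kcal/mol at B3LYP/6-31G(d), 22.9 kcal/mol at M06-2X/6-31G(d), 25.3 kcal/mol at ωB97X-D/6-311+G(d,p) and 25.3 kcal/mol at ωB97M-V/def2-TZVP. I take the shifts one at a time. Set against B3LYP-D3(BJ)/def2-SVP, B3LYP/6-31G(d)//B3LYP-D3(BJ)/def2-SVP raises the barrier, counted from the reactant at its lowest located minimum, by 4.2 kcal/mol, both in electronic energy in the gas phase. Set against B3LYP-D3(BJ)/def2-SVP, M06-2X/6-31G(d)//B3LYP-D3(BJ)/def2-SVP raises the barrier, counted from the reactant at its lowest located minimum, by 1.7 kcal/mol, both in electronic energy in the gas phase. Set against B3LYP-D3(BJ)/def2-SVP, ωB97X-D/6-311+G(d,p)//B3LYP-D3(BJ)/def2-SVP raises the barrier, counted from the reactant at its lowest located minimum, by 4.1 kcal/mol, both in electronic energy in the gas phase.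

The medium is what remains. For toluene, going from the gas phase to the SMD (solvation model based on density) continuum model of toluene at B3LYP-D3(BJ)/def2-SVP, in electronic energy, moves the barrier, counted from the reactant at its lowest located minimum, by 0.0 kcal/mol, which counts as about the same. For acetonitrile, going from the gas phase to the SMD (solvation model based on density) continuum model of acetonitrile at B3LYP-D3(BJ)/def2-SVP, in electronic energy, moves the barrier, counted from the reactant at its lowest located minimum, by 0.2 kcal/mol, which counts as about the same.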